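Bonds to break, read off `C1CC([C@@H:9]2[O:5][O:7][O:6][CH2:1]2)C1>>[O:6]=[CH2:1].C1CC(/[CH:9]=[O+:5]\[O-:7])C1`: C9-C1 and O7-O6. As drawn, from left to right, this step is a cycloreversion of a primary ozonide to a carbonyl oxide and a carbonyl compound. The reactant, `C1CC([C@H:9]2[CH2:1][O:6][O:7][O:5]2)C1`, is a five-membered ring running C9, O5, O7, O6, C1, with three oxygens in a row between the two carbons. C1 is a methylene carbon bonded to O6 and C9. C9 carries one hydrogen and a cyclobutyl group, and it is the one stereocentre as drawn. Cutting those two bonds opens the ring and leaves two fragments. One is formaldehyde, `[CH2:1]=[O:6]`. There O6-C1 rises to a double bond. The other is the carbonyl oxide `[O-:7]/[O+:5]=[CH:9]\C1CCC1`. There C9-O5 rises to a double bond, O5 carries the formal plus charge, and O7, now terminal, carries the formal minus charge. Note for later: C9 is no stereocentre in that product as drawn. All barriers rest on electronic energies from B3LYP-D3(BJ)/def2-SVP; a solvent model enters by single points alone, on the geometries optimised in the gas phase; barriers are heights above the reactant at its lowest located minimum. This step's barrier stands at 17.4 kcal/mol in the gas phase and at 15.6 kcal/mol in a conductor-like polarizable continuum model of toluene; the shift with the change of medium is -1.8 kcal/mol. Across the 32 steps counted in this class, a median shift of -1.6 kcal/mol is found, and a span of -1.8 kcal/mol to -1.2 kcal/mol for eight of ten; this step is one of the counted; it lies at the lower edge of that span. If a further step of this class is in question, to get the barrier in the conductor-like model of toluene, take 1.6 kcal/mol off the one in the gas phase; the margin on that is 0.4 kcal/mol, the farthest that the span runs from its median; the margin is on the shift alone, not on how true the continuum model is. Worked through for this step, 17.4 kcal/mol less 1.6 kcal/mol equals 15.8 kcal/mol, and the calculation in the conductor-like model of toluene has 15.6 kcal/mol, and that leaves 0.2 kcal/mol, inside the margin; with nothing taken off the gap would be 1.8 kcal/mol.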